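`[CH:4]#[N+:2][O-:7].O=C1C=CC(=O)[CH:6]=[C:5]1Br`

Look at the ring of five reacting atoms at the saddle point, C4, N2, O7, C6 and C5, and keep it in mind as you read the step as drawn: `[CH:4]#[N+:2][O-:7].O=C1C=CC(=O)[CH:6]=[C:5]1Br>>O=C1C=CC(=O)[C@@H:6]2[O:7][N:2]=[CH:4][C@:5]12Br`. As drawn, from left to right, this step is a 1,3-dipolar cycloaddition of a nitrile oxide to an alkene.

What can you read off these structures? On the left, C4 carries a hydrogen and is joined by a triple bond to N2, and N2 carries O7. Next to it stands a six-membered carbon ring with two carbonyl groups. In that ring, C5 bears the bromine and is joined by a double bond to C6, which bears a hydrogen. Which bonds must change? Two bonds form, C4-C5 and O7-C6. C5-C6 drops to a single bond. C4-N2, triple as drawn on the left, stands as a double bond on the right.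

So how high is the barrier of this step, and how much does that number differ from one level to another? The saddle point and the minima on both sides were optimised at B3LYP-D3(BJ)/def2-SVP, and every other level you meet here is a single point on those geometries. Here the level is B3LYP-D3(BJ)/def2-SVP in the gas phase, energies are told in electronic energy and a barrier is measured from the separated molecules, save where something else is named. At the geometry's own level, the step has a 9.5 kcal/mol barrier at B3LYP-D3(BJ)/def2-SVP in the gas phase, in electronic energy, above the separated molecules.

Now change the basis set. What does B3LYP-D3(BJ)/6-31G(d) give? You get a 7.6 kcal/mol barrier at B3LYP-D3(BJ)/6-31G(d)//B3LYP-D3(BJ)/def2-SVP in the gas phase, in electronic energy, above the separated molecules. And B3LYP-D3(BJ)/def2-TZVP? There you find a 12.2 kcal/mol barrier at B3LYP-D3(BJ)/def2-TZVP//B3LYP-D3(BJ)/def2-SVP in the gas phase, in electronic energy, above the separated molecules. Now change the functional as well. For PBE0-D3(BJ)/def2-TZVP, the calculation has an 11.4 kcal/mol barrier at PBE0-D3(BJ)/def2-TZVP//B3LYP-D3(BJ)/def2-SVP in the gas phase, in electronic energy, above the separated molecules. Then comes ωB97X-D/def2-TZVP, with a 16.6 kcal/mol barrier at ωB97X-D/def2-TZVP//B3LYP-D3(BJ)/def2-SVP in the gas phase, in electronic energy, above the separated molecules.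

What about the two ends of the step? Take the levels in the same order. The geometry's own level yields a reaction energy of -31.1 kcal/mol at B3LYP-D3(BJ)/def2-SVP in the gas phase, in electronic energy, between the separate, relaxed molecules of the two sides. Next you have a reaction energy of -35.9 kcal/mol at B3LYP-D3(BJ)/6-31G(d)//B3LYP-D3(BJ)/def2-SVP in the gas phase, in electronic energy, between the separate, relaxed molecules of the two sides. The following entry is a reaction energy of -27.6 kcal/mol at B3LYP-D3(BJ)/def2-TZVP//B3LYP-D3(BJ)/def2-SVP in the gas phase, in electronic energy, between the separate, relaxed molecules of the two sides. Then you meet a reaction energy of -35.1 kcal/mol at PBE0-D3(BJ)/def2-TZVP//B3LYP-D3(BJ)/def2-SVP in the gas phase, in electronic energy, between the separate, relaxed molecules of the two sides. The series closes with a reaction energy of -32.8 kcal/mol at ωB97X-D/def2-TZVP//B3LYP-D3(BJ)/def2-SVP in the gas phase, in electronic energy, between the separate, relaxed molecules of the two sides.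

Back to the saddle point: how far does each barrier lie from the geometry's own level? Start with the double-zeta comparison: with B3LYP-D3(BJ)/def2-SVP as the reference, B3LYP-D3(BJ)/6-31G(d)//B3LYP-D3(BJ)/def2-SVP gives a barrier, counted from the separated molecules, that is 1.9 kcal/mol lower, in electronic energy in the gas phase. Then, for the triple-zeta basis set, with B3LYP-D3(BJ)/def2-SVP as the reference, B3LYP-D3(BJ)/def2-TZVP//B3LYP-D3(BJ)/def2-SVP gives a barrier, counted from the separated molecules, that is 2.7 kcal/mol higher, in electronic energy in the gas phase. Turning to the next name on your list, with B3LYP-D3(BJ)/def2-SVP as the reference, PBE0-D3(BJ)/def2-TZVP//B3LYP-D3(BJ)/def2-SVP gives a barrier, counted from the separated molecules, that is 1.9 kcal/mol higher, in electronic energy in the gas phase. And for the remaining level, with B3LYP-D3(BJ)/def2-SVP as the reference, ωB97X-D/def2-TZVP//B3LYP-D3(BJ)/def2-SVP gives a barrier, counted from the separated molecules, that is 7.1 kcal/mol higher, in electronic energy in the gas phase.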